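`CC(=O)O/[CH:6]=[CH:4]/[CH:1]=[CH2:9].C/[CH:3]=[CH:7]/C#N`

Two bonds have to be made: C9-C7 forms and C6-C3 forms. No bond is broken outright. Within the diene `CC(=O)O/[CH:6]=[CH:4]/[CH:1]=[CH2:9]`, C9-C1 drops to a single bond and C4-C6 drops to a single bond, while C1-C4 rises to a double bond. Within the alkene `C/[CH:3]=[CH:7]/C#N`, C7-C3 drops to a single bond. The outcome is `CC(=O)O[C@H:6]1[CH:4]=[CH:1][CH2:9][C@H:7](C#N)[C@H:3]1C`, a cyclohexene that carries the acetoxy group on C6, the methyl group on C3 and the cyano group on C7.

What does the saddle point look like? The reacting atoms C9, C1, C4, C6, C3 and C7 form a ring of six atoms there, and the arrangement is exo. The saddle point and the minima on both sides of it were optimised at B3LYP-D3(BJ)/def2-SVP in the gas phase; all other levels are single points on those structures.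

How is an energy to be read in this text? The convention comes before any number: what follows is electronic energy at B3LYP-D3(BJ)/def2-SVP in the gas phase wherever nothing else is named, with each barrier counted from the separated molecules.

What is the part of the dispersion term in the barrier? Here the answer is a number of its own: at B3LYP-D3(BJ)/def2-SVP, in electronic energy, the D3(BJ) dispersion term lowers the barrier, counted from the separated molecules, by 11.5 kcal/mol.

What happens to the barrier when the basis set is exchanged and everything else in the level's name is kept? For this saddle point, set against B3LYP-D3(BJ)/def2-SVP, B3LYP-D3(BJ)/def2-TZVP//B3LYP-D3(BJ)/def2-SVP raises the barrier, counted from the separated molecules, by 4.0 kcal/mol, both in electronic energy in the gas phase.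

And what happens when the other density functional is taken with that same basis set? In this case, set against B3LYP-D3(BJ)/def2-SVP, ωB97M-V/def2-TZVP//B3LYP-D3(BJ)/def2-SVP raises the barrier, counted from the separated molecules, by 6.1 kcal/mol, both in electronic energy in the gas phase.

How high, then, is the barrier itself at each of these levels? Starting with the geometry's own level, the calculation finds a barrier of 13.8 kcal/mol in electronic energy above the separated molecules at B3LYP-D3(BJ)/def2-SVP in the gas phase. With the dispersion term left out, the result is a barrier of 25.4 kcal/mol in electronic energy above the separated molecules at B3LYP/def2-SVP//B3LYP-D3(BJ)/def2-SVP in the gas phase. With the second basis set the same structures have a barrier of 17.8 kcal/mol in electronic energy above the separated molecules at B3LYP-D3(BJ)/def2-TZVP//B3LYP-D3(BJ)/def2-SVP in the gas phase. The last of the levels yields a barrier of 19.9 kcal/mol in electronic energy above the separated molecules at ωB97M-V/def2-TZVP//B3LYP-D3(BJ)/def2-SVP in the gas phase.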